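`C1CO[B:8]([CH2:9][CH:1]=[CH2:4])O1.C1COC([CH:2]=[O:6])O1`

Notes to self: C4-C2 forms, B8-O6 forms and C9-B8 breaks, all on this drawing: `C1CO[B:8]([CH2:9][CH:1]=[CH2:4])O1.C1COC([CH:2]=[O:6])O1>>C1COC([C@@H:2]([CH2:4][CH:1]=[CH2:9])[O:6][B:8]2OCCO2)O1`. The step drawn here, read from left to right, is an allylboration of an aldehyde.

Left side, two molecules. `[CH2:4]=[CH:1][CH2:9][B:8]1OCCO1` is a cyclic boronic ester: B8 has two oxygens of a five-membered ring, whose other two ring atoms are carbons, and its third partner is an allyl chain. Along that chain, C9 is the methylene carbon on boron, C1 is the next carbon and has one hydrogen, and C4 is the methylene end, double-bonded to C1. `[O:6]=[CH:2]C1OCCO1` is the aldehyde: C2 has one hydrogen, is double-bonded to O6, and is also bonded to the carbon between the two oxygens of a five-membered acetal ring.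

Right side, one molecule: `[CH2:9]=[CH:1][CH2:4][C@@H:2]([O:6][B:8]1OCCO1)C1OCCO1`. C4-C2 is a new bond, joining the methylene end of the chain to the aldehyde carbon. B8-O6 is a new bond too, and C9-B8 is lost, which leaves B8 with three oxygens and no carbon. O6-C2 drops to a single bond, and C4-C1 drops to a single bond. C1-C9 rises to a double bond. The allyl chain is now attached through C4, the opposite end from the one that held boron, and C9 is the methylene end. C2 has four different partners in the product: hydrogen, O6, C4 and the acetal carbon. The drawing gives C2 one defined configuration.

One set of geometries, optimised at B3LYP-D3(BJ)/def2-SVP, serves both levels; by reaction energy is meant the difference between the separate, relaxed molecules of the two sides; the comparison is of electronic energies in the gas phase. At B3LYP-D3(BJ)/def2-SVP this step's reaction energy is -50.6 kcal/mol; at ωB97M-V/def2-TZVP it is -47.8 kcal/mol; the shift is +2.8 kcal/mol. For this class (98 counted steps), the shift has a median of +2.0 kcal/mol, eight of ten from +0.6 kcal/mol to +2.9 kcal/mol; among those counted, this step lies inside that span. On a further step of the class, the reaction energy at ωB97M-V/def2-TZVP is estimated as the one at B3LYP-D3(BJ)/def2-SVP plus 2.0 kcal/mol, give or take 1.4 kcal/mol, that span's farthest reach from its median; it is the shift's spread that the margin measures: how near either level comes to the true value is another matter. On this step: -50.6 kcal/mol plus 2.0 kcal/mol gives -48.6 kcal/mol, against -47.8 kcal/mol at ωB97M-V/def2-TZVP, 0.8 kcal/mol away, inside the margin.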